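`c1coc([C:2]([C:3]2=[C:7]([CH3:4])CCCC2)=[O:1])c1`

The carbonyl carbon C2 carries O1 and a furan ring, and it is joined to C3, one end of a ring double bond to C7; C7 bears the methyl carbon C4: `c1coc([C:2]([C:3]2=[C:7]([CH3:4])CCCC2)=[O:1])c1>>c1coc(/[C:2](=[C:3]2\CCCC[C:7]2=[CH2:4])[OH:1])c1`. That ring has six members, all carbon. Read from left to right, the H4-C4 bond breaks and the H4-O1 bond forms. C4-C7 rises to a double bond, and C3-C2 rises to a double bond. C7-C3 drops to a single bond, and C2-O1 drops to a single bond. The product, `[CH2:4]=[C:7]1CCCC/[C:3]1=[C:2](/[OH:1])c1ccco1`, carries a hydroxyl group on C2 and a methylene end on C7. As drawn, from left to right, this step is a [1,5] sigmatropic shift of hydrogen from a methyl group, cis to the carbonyl group, to the oxygen of an enone or enal, giving a dienol.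

The forecaster reasoned that the shift would demand a carbonyl group roughly coplanar with the methyl carbon. It expected the methyl carbon-hydrogen bond to be partly lost before the new oxygen-hydrogen bond had developed. The furan ring should help to stabilize charge building on the enone. The forecaster judged that the ring would hold the methyl group close to the carbonyl group and so hold the barrier down. For the end of the step, the forecaster reasoned that a carbonyl group conjugated with both the furan ring and a tetrasubstituted ring alkene would be a strong arrangement to give up. It expected the product to pay for trading the carbonyl group for an enol and the tetrasubstituted alkene for a terminal methylene. In the forecaster's view the extended conjugation should offset only part of that cost. The forecaster therefore expected an uphill step.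

The level is ωB97M-V/def2-TZVP//B3LYP-D3(BJ)/def2-SVP in the gas phase, the energies are given in electronic energy and a barrier is counted from the reactant at its lowest located minimum, unless something else is named. The shift of H4 meets a 31.7 kcal/mol barrier at ωB97M-V/def2-TZVP//B3LYP-D3(BJ)/def2-SVP in the gas phase, in electronic energy, above the reactant at its lowest located minimum. The blind forecast of 33.0 kcal/mol for the barrier in electronic energy above the reactant at its lowest located minimum at ωB97M-V/def2-TZVP//B3LYP-D3(BJ)/def2-SVP in the gas phase was 1.3 kcal/mol too high, which counts as a hit.

The first correction in the series yields a 28.9 kcal/mol barrier at ωB97M-V/def2-TZVP//B3LYP-D3(BJ)/def2-SVP in the gas phase, in electronic energy with zero-point energy, above the reactant at its lowest located minimum. Thermal terms then bring a 28.2 kcal/mol barrier at ωB97M-V/def2-TZVP//B3LYP-D3(BJ)/def2-SVP in the gas phase, in enthalpy, above the reactant at its lowest located minimum. Going on to the entropy term, the calculation supplies a 30.4 kcal/mol barrier at ωB97M-V/def2-TZVP//B3LYP-D3(BJ)/def2-SVP in the gas phase, in free energy (harmonic, 1 atm), above the reactant at its lowest located minimum. The treatment of low modes after Grimme places each vibration's entropy between that of a harmonic oscillator and that of a free rotor, closer to the rotor the softer the vibration, while zero-point energy and enthalpy stay harmonic. That treatment leaves a 29.9 kcal/mol barrier at ωB97M-V/def2-TZVP//B3LYP-D3(BJ)/def2-SVP in the gas phase, in free energy (low modes after Grimme, 1 atm), above the reactant at its lowest located minimum. The other standard state gives a 30.4 kcal/mol barrier at ωB97M-V/def2-TZVP//B3LYP-D3(BJ)/def2-SVP in the gas phase, in free energy (harmonic, 1 M), above the reactant at its lowest located minimum and a 29.9 kcal/mol barrier at ωB97M-V/def2-TZVP//B3LYP-D3(BJ)/def2-SVP in the gas phase, in free energy (low modes after Grimme, 1 M), above the reactant at its lowest located minimum.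

The path ends with a 14.1 kcal/mol reaction energy at ωB97M-V/def2-TZVP//B3LYP-D3(BJ)/def2-SVP in the gas phase, in electronic energy, between the minima at the two ends of the path. The path also carries a 14.1 kcal/mol reaction energy at B3LYP-D3(BJ)/def2-SVP in the gas phase, in electronic energy, between the minima at the two ends of the path. The step as a whole has an 11.4 kcal/mol reaction energy at ωB97M-V/def2-TZVP//B3LYP-D3(BJ)/def2-SVP in the gas phase, in electronic energy, between the reactant and the product, each at its lowest located minimum. The blind forecast of 10.0 kcal/mol for the reaction energy in electronic energy between the reactant and the product, each at its lowest located minimum at ωB97M-V/def2-TZVP//B3LYP-D3(BJ)/def2-SVP in the gas phase was 1.4 kcal/mol too low, which counts as a hit.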